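Problem. Ethane and an amidine that bears a hydrazine nitrogen exchange partners: `C[CH3:9].[H]/N=[C:4](/C)[N:3](C)N>>C[NH:3]N.[H]/N=[C:4](/C)[CH2:9]C`. How high is the barrier, and what are the lengths of the four changing bonds at the transition state? The energies are electronic energies at B3LYP-D3/TZVP in the gas phase, each side as the set optimised it, each molecule on its own: the energies and the saddle point come from the RGD1 data set, which assigned the saddle point to this reaction with a trained classifier and reports no path followed from it at a DFT level. Ours are the bond orders (Wiberg, IAO basis) and the IAO charges, at B3LYP-D3(BJ)/def2-SVP on the set's geometries.

Solution. What has to be known before any number is asked for? The bonds. In the reactants, `C[CH3:9]` holds H9 on C9, and `[H]/N=[C:4](/C)[N:3](C)N` holds N3 on the imine carbon C4. In the products, `C[NH:3]N` has the former H9 on N3, and `[H]/N=[C:4](/C)[CH2:9]C` has C9 on C4. So C9-H9 breaks and N3-C4 breaks, while N3-H9 forms and C4-C9 forms. The four reacting atoms C4, N3, H9 and C9 close a ring of four atoms at the transition state.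

What does that ring look like? The optimised saddle point has lengths of 2.39 Å for C4-C9 and 1.10 Å for N3-H9 and 1.80 Å for C9-H9 and 1.57 Å for N3-C4 at the transition state.

Lengths alone do not say how much bonding each contact carries. What do the bond orders say of the two new bonds? In the calculation, the bond order of C4-C9 at the transition state, 0.27, is smaller than that of N3-H9, 0.65. And of the two bonds that break? Here the bond order of C9-H9 at the transition state, 0.18, is smaller than that of N3-C4, 0.80.

How do the bonds to hydrogen compare with the bonds at C4? On the forming pair: at the transition state, N3-H9 is further along than C4-C9. On the breaking pair: at the transition state, C9-H9 is further along than N3-C4. For the two bonds at C4: at the transition state, N3-C4 and C4-C9 are about equally far along.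

Where does the saddle point stand between the two sides? The computed shares say that on average the four forming and breaking bonds stand at 53% of their change in bond order at the transition state, and this is a central transition state.

How high is it? The calculation finds a barrier above the separate reactants that comes to 81.6 kcal/mol. What is the energy of the reaction itself? The computed value is a 9.8 kcal/mol reaction energy. For the way back there is a 71.8 kcal/mol reverse barrier above the separate products.

Answer: a barrier of 81.6 kcal/mol above the separate reactants at B3LYP-D3/TZVP; C4-C9 at 2.39 Å and N3-H9 at 1.10 Å and C9-H9 at 1.80 Å and N3-C4 at 1.57 Å at the transition state.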